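`[H]/N=[CH:8]\[CH:9]=[C:5](\C)[O:7]C`

Making C8-O7 and breaking C9-C8 and C5-O7 is the work of the step `[H]/N=[CH:8]\[CH:9]=[C:5](\C)[O:7]C>>[H]/N=[CH:8]\[O:7]C.C[C:5]#[CH:9]`: what is its barrier in two kinds of calculation, where does that place it among the steps of its class, and what does this say of a next step of the class? The class of this step gathers steps that start from one molecule, drawn from a public data set and recomputed alike, in each of which, as here, a carbon-oxygen bond forms, a carbon-carbon bond breaks, a carbon-oxygen bond breaks and a carbon-carbon double bond becomes a triple bond. Of a structure only the changing bonds, and which of them have an atom in common, decide on membership; 10 non-hydrogen atoms is the largest member's size. The reactant `[H]/N=[CH:8]\[CH:9]=[C:5](\C)[O:7]C` is an imine and an enol ether in one molecule. Its imine carbon C8 bears one hydrogen and is joined by a double bond to a nitrogen that carries one hydrogen. C8 is singly bonded to C9, a vinylic carbon with one hydrogen, and C9 is doubly bonded to C5. C5 carries a methyl group and O7, and O7 carries a methyl group of its own, completing a methoxy group. O7 and C8 are not bonded in the reactant: the path between them runs through C5 and C9. No atom in the three structures carries a formal charge. At the saddle point C8, C9, C5 and O7 make up the ring of four reacting atoms. The step starts from one molecule and ends in two. In the imidate `[H]/N=[CH:8]\[O:7]C`, C8 bears O7 in the place of C9, and the new C8-O7 bond joins the methoxy group to the imine carbon. In propyne `[CH:9]#[C:5]C`, C5-C9 is a triple bond, with the methyl group on C5 and a hydrogen on C9. Both barriers are electronic energies in the gas phase, counted from the minimum at the reactant end of the path, on geometries from B3LYP-D3(BJ)/def2-SVP. From B3LYP-D3(BJ)/def2-SVP to ωB97M-V/def2-TZVP this step's barrier goes from 89.8 kcal/mol to 90.6 kcal/mol: by +0.8 kcal/mol. Eight of ten of the 87 steps of its class computed alike show a move between -4.0 kcal/mol and +4.1 kcal/mol, with a median of +0.3 kcal/mol: this step lies inside that span. In the median the class hardly moves, by +0.3 kcal/mol: what matters is the allowance; the barrier at ωB97M-V/def2-TZVP of a next step computed alike is estimated by its barrier at B3LYP-D3(BJ)/def2-SVP with the class's median added, give or take 4.3 kcal/mol: the sum lay that near in eight of ten or more of the steps counted. Taken as it is, this step's barrier at B3LYP-D3(BJ)/def2-SVP misses the one at ωB97M-V/def2-TZVP by 0.8 kcal/mol; once the median is added the distance is 0.5 kcal/mol (the sum: 90.1 kcal/mol): within the allowance. The 87 steps counted include this step.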